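What sits on the reacting atoms, as drawn? In `CC[C:1](C)=[N+:7]=[N-:4]` the carbon C1 carries a methyl and an ethyl group, and N7 links it to the end nitrogen N4. This diazo compound is the same in both members. In `FC(F)(F)C[C:5]#[CH:8]` C8 carries a hydrogen, while C5 carries a methylene carbon, and that methylene carbon bears a trifluoromethyl group. The other member, `FC[C:5]#[CH:8]`, differs in one place: its methylene carbon bears a single fluorine instead. The changed group stands on no reacting atom; it sits on the neighbour of C5.

Which bonds must change? The reaction as drawn is `CC[C:1](C)=[N+:7]=[N-:4].FC(F)(F)C[C:5]#[CH:8]>>CC[C@:1]1(C)[N:7]=[N:4][C:5](CC(F)(F)F)=[CH:8]1`. Two bonds form, C1-C8 and N4-C5, while C1-N7 drops to a single bond and C5-C8 drops to a double bond. The product holds a ring of five atoms.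

What can be said of the barriers before any energy is known? The forecaster reasoned that neither group would be conjugated with the triple bond and that both would act through induction. The forecaster thought that the diazo compound would donate into the alkyne and that a more electron-poor alkyne should react with a lower barrier. The forecaster judged that one fluorine close to C5 and three fluorines one carbon further off would pull about equally. The forecaster expected the two barriers to be essentially identical, with the trifluoromethyl member marginally lower.

Unless the sentence names something else, read every energy as electronic energy at ωB97M-V/def2-TZVP on geometries from B3LYP-D3(BJ)/def2-SVP in the gas phase and every barrier as measured from the separated molecules. The blind forecast that the two barriers would come out about the same does not hold: the barrier in electronic energy above the separated molecules at ωB97M-V/def2-TZVP//B3LYP-D3(BJ)/def2-SVP in the gas phase for the fluoro member, 7.7 kcal/mol, is lower than that for the trifluoromethyl member, 10.3 kcal/mol. On the size of the difference, the blind forecast of 0.4 kcal/mol for the gap between the two barriers in electronic energy above the separated molecules at ωB97M-V/def2-TZVP//B3LYP-D3(BJ)/def2-SVP in the gas phase came out 2.2 kcal/mol too small. In the calculation, the barrier in electronic energy above the separated molecules at ωB97M-V/def2-TZVP//B3LYP-D3(BJ)/def2-SVP in the gas phase of the trifluoromethyl member lies 2.6 kcal/mol above that of the fluoro member.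

What has to be known next is how each transition state is built. The changed group stands next to C5. The bond to ask about is N4-C5, the new bond at that carbon. In the optimised structures, N4-C5 at the transition state of the fluoro member, 2.43 Å, is longer than that bond at the transition state of the trifluoromethyl member, 2.39 Å. C1-C8 forms at C8, the other end of the triple bond. What of that bond, and of the charges on the reacting atoms? Charges are IAO charges and bond orders are Wiberg bond orders in the IAO basis, at B3LYP-D3(BJ)/def2-SVP. The two members are about the same in the C1-C8 distance, the charge on C1, the charge on N4, the charge on C8 and the charge on C5, all at the transition state.

How far along the path does each saddle point stand? The transition state is early in both members.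

Where does the step end? The reaction energy in electronic energy between the separate, relaxed molecules of the two sides at ωB97M-V/def2-TZVP//B3LYP-D3(BJ)/def2-SVP in the gas phase for the fluoro member, -62.6 kcal/mol, and that for the trifluoromethyl member, -62.0 kcal/mol, are about the same.

One check remains: what does the method used for the geometries give for the two barriers? Here the calculation has it that the barrier in electronic energy above the separated molecules at B3LYP-D3(BJ)/def2-SVP in the gas phase for the trifluoromethyl member, 7.4 kcal/mol, is higher than that for the fluoro member, 4.7 kcal/mol.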